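The ring in which the bonds change has five atoms at the saddle point, and the labelled reaction names them: `CC(C)(C)[CH:3]=[N+:6]=[N-:2].COC(=O)C[C:4]#[CH:5]>>COC(=O)C[C:4]1=[CH:5][C@H:3](C(C)(C)C)[N:6]=[N:2]1`. C3, N6 and N2 belong to `CC(C)(C)C=[N+]=[N-]`, while C4 and C5 belong to `C#CCC(=O)OC`. The step drawn here, read from left to right, is a 1,3-dipolar cycloaddition of a diazo compound to an alkyne.

C3 bears a hydrogen and the tert-butyl group. N6 is the central nitrogen of the diazo group and carries the formal positive charge, and N2 is the terminal nitrogen and carries the formal negative charge. C5 is the terminal alkyne carbon with its hydrogen, and C4 bears the methylene group that leads to the methyl ester. C3-C5 forms and N2-C4 forms, and these two new bonds close the ring. C3-N6 drops to a single bond. C5-C4 is drawn as a triple bond on the left and as a double bond on the right. In the product C3 is the one ring atom with four single bonds, and no formal charges remain.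

The saddle point and the minima on both sides were optimised at B3LYP-D3(BJ)/def2-SVP in the gas phase, and each further level is a single point on those geometries. How high does the saddle point lie at each of the five levels? What energy does each level assign to the whole step? How far apart do the numbers stand?

Energies are given in electronic energy at B3LYP-D3(BJ)/def2-SVP in the gas phase and a barrier is counted from the separated molecules, unless something else is named. The saddle point of the step stands at a barrier of 8.1 kcal/mol in electronic energy above the separated molecules at B3LYP-D3(BJ)/def2-SVP in the gas phase. The first single point brings a barrier of 11.7 kcal/mol in electronic energy above the separated molecules at M06-2X/6-311+G(d,p)//B3LYP-D3(BJ)/def2-SVP in the gas phase. The second yields a barrier of 13.6 kcal/mol in electronic energy above the separated molecules at M06-2X/def2-TZVP//B3LYP-D3(BJ)/def2-SVP in the gas phase. The third returns a barrier of 11.3 kcal/mol in electronic energy above the separated molecules at ωB97X-D/def2-SVP//B3LYP-D3(BJ)/def2-SVP in the gas phase. The fourth completes the series with a barrier of 14.3 kcal/mol in electronic energy above the separated molecules at ωB97X-D/def2-TZVP//B3LYP-D3(BJ)/def2-SVP in the gas phase.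

Now the reaction energies. The step carries a -59.8 kcal/mol reaction energy in electronic energy between the separate, relaxed molecules of the two sides at B3LYP-D3(BJ)/def2-SVP in the gas phase. The first single point assigns it a -58.8 kcal/mol reaction energy in electronic energy between the separate, relaxed molecules of the two sides at M06-2X/6-311+G(d,p)//B3LYP-D3(BJ)/def2-SVP in the gas phase. The second assigns a -56.2 kcal/mol reaction energy in electronic energy between the separate, relaxed molecules of the two sides at M06-2X/def2-TZVP//B3LYP-D3(BJ)/def2-SVP in the gas phase. The third gives a -65.6 kcal/mol reaction energy in electronic energy between the separate, relaxed molecules of the two sides at ωB97X-D/def2-SVP//B3LYP-D3(BJ)/def2-SVP in the gas phase. The fourth gives a -60.0 kcal/mol reaction energy in electronic energy between the separate, relaxed molecules of the two sides at ωB97X-D/def2-TZVP//B3LYP-D3(BJ)/def2-SVP in the gas phase.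

Each of the four single points can now be set against the level of the geometry, in the same sequence. Beginning with the first, with B3LYP-D3(BJ)/def2-SVP as the reference, M06-2X/6-311+G(d,p)//B3LYP-D3(BJ)/def2-SVP gives a barrier, counted from the separated molecules, that is 3.6 kcal/mol higher, in electronic energy in the gas phase. For the second, with B3LYP-D3(BJ)/def2-SVP as the reference, M06-2X/def2-TZVP//B3LYP-D3(BJ)/def2-SVP gives a barrier, counted from the separated molecules, that is 5.5 kcal/mol higher, in electronic energy in the gas phase. For the third, with B3LYP-D3(BJ)/def2-SVP as the reference, ωB97X-D/def2-SVP//B3LYP-D3(BJ)/def2-SVP gives a barrier, counted from the separated molecules, that is 3.2 kcal/mol higher, in electronic energy in the gas phase. Finally, with B3LYP-D3(BJ)/def2-SVP as the reference, ωB97X-D/def2-TZVP//B3LYP-D3(BJ)/def2-SVP gives a barrier, counted from the separated molecules, that is 6.2 kcal/mol higher, in electronic energy in the gas phase.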